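The reactant `C/[C:8](O)=[N:9]\[C:7](O)=[CH:5]/C` is an open chain whose reacting atoms run C5, C7, N9, C8. C5 is an alkene carbon that carries one hydrogen and a methyl group. Its neighbour C7 bears a hydroxyl group and is drawn with a double bond to C5 and a single bond to N9. N9 has no substituent beyond its two carbon neighbours. C8, at the other end of the chain, is drawn with a double bond to N9 and carries a methyl group and a hydroxyl group of its own. In the product `C[C:8]1(O)[N:9]=[C:7](O)[CH:5]1C` the two ends of this chain are joined, so a ring of four atoms has closed, and the reacting atoms form that same ring of four at the transition state.

The drawn structures fix the list of changes. C8-C5 forms as the only new bond. C7-C5 drops to a single bond. C7-N9 rises to a double bond. C8-N9 drops to a single bond. No bond is broken outright, and every substituent stays on the atom that carried it, so that in the product C8 has four single bonds, to its methyl group, its hydroxyl group, N9 and C5.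

Three questions are left open by the drawings. How long is the C8-C5 contact at the two ends of the stretch in which the bonds change, and what is the energy there? Where on that stretch does the transition state lie? How high is the barrier?

Two conventions come before any number. For the bonding, by bond order is meant the Wiberg bond order in the IAO basis, by charge the IAO charge. For the energies, what follows is electronic energy at B3LYP-D3(BJ)/def2-SVP in the gas phase wherever nothing else is named, with each barrier counted from the minimum at the reactant end of the path.

The path is followed from the open chain toward the ring, and the quantity to watch is the separation of the two chain ends. According to the calculation, at 1% of the stretch of the path in which the bonds change the electronic energy at B3LYP-D3(BJ)/def2-SVP in the gas phase is 25.1 kcal/mol above the minimum at the reactant end of the path, with C8-C5 at 2.60 Å (bond order 0.09).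

The next thing to look at is the top of the profile and its place on the stretch. The calculation finds that the transition state comes at 48% of the stretch of the path in which the bonds change, and judged by how far the bond changes have come, the transition state is central. The new bond has its own marker of progress, for which the calculation gives that C8-C5 reaches half of its change at 53% of the stretch of the path in which the bonds change. As for the form of the profile, the path has a single stage.

The height of the top is the next question. For the ring closure the calculation gives a barrier of 37.3 kcal/mol in electronic energy above the minimum at the reactant end of the path at B3LYP-D3(BJ)/def2-SVP in the gas phase. A second treatment of the energy on the same geometries gives a barrier of 37.0 kcal/mol in electronic energy above the minimum at the reactant end of the path at ωB97M-V/def2-TZVP//B3LYP-D3(BJ)/def2-SVP in the gas phase.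

What remains is the product end of the stretch, where the point of interest is again the contact between the two former chain ends, now two neighbours in the ring. There the calculation shows that at 96% of the stretch of the path in which the bonds change the electronic energy at B3LYP-D3(BJ)/def2-SVP in the gas phase is 19.1 kcal/mol above the minimum at the reactant end of the path, with C8-C5 at 1.70 Å (bond order 0.85).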